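`CCO[C:1](=[CH2:7])[CH2:2][O:9][C:6](C)=[S:8]`

The bonds change in a ring of six atoms: S8, C6, O9, C2, C1 and C7. The reaction as drawn is `CCO[C:1](=[CH2:7])[CH2:2][O:9][C:6](C)=[S:8]>>CCO[C:1]([CH2:7][S:8][C:6](C)=[O:9])=[CH2:2]`. As drawn, from left to right, this step is a [3,3] rearrangement of an O-allylic thiono compound to the S-allylic thiolo compound, drawn as one step. In the reactant, C1 bears the ethoxy group and stands between C2 and C7, while C6 bears a methyl group and stands between O9 and S8. Two bonds are at stake in the drawing: S8-C7 forms and O9-C2 breaks. Around the ring, C6-O9 rises to a double bond and S8-C6 drops to a single bond, while C2-C1 rises to a double bond and C1-C7 drops to a single bond.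

Charges are IAO charges and bond orders are Wiberg bond orders in the IAO basis, at B3LYP-D3(BJ)/def2-SVP. With these terms fixed, the open questions can be put. How far apart are the atoms of the two bonds at the saddle point, and which of the two bonds has come further there? Does one of them change ahead of the other along the path?

The reacting atoms form a chair at the saddle point, which has a single imaginary frequency of 406i cm-1. The optimised structure has S8-C7 at 2.59 Å and O9-C2 at 1.94 Å at the transition state. For comparison, the ends of the path have O9-C2 at 1.43 Å at the reactant end of the path and S8-C7 at 1.84 Å at the product end of the path. In terms of bond order, the saddle point has S8-C7 with a bond order of 0.29 at the transition state and O9-C2 with a bond order of 0.40. Measured against the full change, S8-C7 has covered 30% of the way to its product bond order, and O9-C2 has covered 56% of the way to its product bond order. At the transition state, O9-C2 is further along than S8-C7. As for the sequence, along the path O9-C2 changes before S8-C7. O9-C2 makes up 75% of the stretching of the two forming and breaking bonds in the imaginary mode. The path runs in one stage, and the transition state is central.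

What happens to the charge on O9, the atom that leaves C2, and on C7, the carbon that receives S8? The oxygen has a charge of -0.28 e on O9 at the reactant end of the path and a charge of -0.39 e on O9 at the transition state. The carbon has a charge of -0.40 e on C7 at the reactant end of the path and a charge of -0.28 e on C7 at the transition state.

How high is the climb to this saddle point, and where does the step end? Here the level is ωB97M-V/def2-TZVP//B3LYP-D3(BJ)/def2-SVP in the gas phase, energies are told in electronic energy and a barrier is measured from the minimum at the reactant end of the path, save where something else is named. The calculation gives a barrier of 38.0 kcal/mol above the minimum at the reactant end of the path, in electronic energy at ωB97M-V/def2-TZVP//B3LYP-D3(BJ)/def2-SVP in the gas phase. The step closes with a -11.1 kcal/mol reaction energy between the minima at the two ends of the path, in electronic energy at ωB97M-V/def2-TZVP//B3LYP-D3(BJ)/def2-SVP in the gas phase.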